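The problem as it is set: take the step `N#[C:8][O:9][CH2:5][O:3]O>>[O:9]=[CH2:5].N#[C:8][O:3]O`. How high is the barrier, and what is the reaction energy? The convention comes with the question: barriers are counted from the reactant as the data set optimised it on its own; unless something else is named they are given in electronic energy, in the gas phase, at B3LYP-D3/TZVP. The RGD1 data set gives the energies, at B3LYP-D3/TZVP; ours, on the set's geometries, are the bond orders and charges, at B3LYP-D3(BJ)/def2-SVP; the set assigned the saddle point to this reaction with a trained classifier, and it reports no path followed from it at a DFT level.

I read the structures. The reactant is `N#[C:8][O:9][CH2:5][O:3]O`, a single molecule. A cyano carbon, C8, hangs on O9. O9 is bonded to the methylene carbon C5. C5 is bonded to O3, and O3 carries the hydroxyl oxygen. The products are `C=O` and `N#COO`.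

Which bonds? I compare the two sides. O3-C8 forms. O9-C8 breaks. C5-O3 breaks. C5-O9 rises to a double bond. So C8 exchanges one oxygen partner for another, and the methylene carbon keeps O9. I commit to that.

What kind of transition state? The reacting atoms are C5, O3, C8 and O9. They make a ring of four atoms.

How high could the barrier be, judged from the structures alone? The forecaster reasoned that a four-membered ring at the saddle point should push the barrier up. It reasoned that the cyano group should make C8 receptive to an incoming oxygen. The forecaster thought that the neighbouring oxygen lone pairs would make O3 a good nucleophile, and that the bond from C5 to O3 would be easy to stretch. It argued that the new carbonyl would supply driving force. The forecaster concluded that the barrier should stay below the cost of a simple homolysis.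

Now the number. The calculation gives a 69.1 kcal/mol barrier in electronic energy at B3LYP-D3/TZVP in the gas phase (above the reactant as the data set optimised it on its own). On the barrier: the blind forecast of 36.0 kcal/mol for the barrier in electronic energy at B3LYP-D3/TZVP in the gas phase (above the reactant as the data set optimised it on its own) was 33.1 kcal/mol too low.

Next question: how does the ring look at the saddle point? The forecaster expected O3 to begin bonding to C8 before O9 had departed. It pictured the new bond as still long, and it pictured the old bond to O9 as appreciably stretched.

The calculation gives 1.51 Å for O3-C8 and 1.67 Å for O9-C8 and 1.73 Å for C5-O3 at the transition state. On the forming bond: the forecast of 1.95 Å for O3-C8 was 0.44 Å too long. On the breaking bond to C8: the forecast of 1.80 Å for O9-C8 was 0.13 Å too long, which counts as a hit.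

Lengths are one view. I also want bond orders, and I need to know what they mean here: the bond orders are of Wiberg's kind, in the IAO basis and the charges are IAO charges, at B3LYP-D3(BJ)/def2-SVP on the data set's geometries. The saddle point shows O3-C8 with a bond order of 0.74 at the transition state and O9-C8 with a bond order of 0.54. The other two ring bonds come as C5-O3 with a bond order of 0.53 and C5-O9 with a bond order of 1.26. On how far each has come: O3-C8 has made 63% of its change in bond order, and O9-C8 has made 53% of its change in bond order. For the third bond, C5-O3 has made 44% of its change in bond order. On the whole ring: the three forming and breaking bonds have made 53% of their change in bond order on average, and the saddle point is central. The calculation also gives a synchronicity of 0.91 at the transition state.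

Last question: where do the two products stand in energy? The calculation gives a reaction energy of 21.3 kcal/mol in electronic energy at B3LYP-D3/TZVP in the gas phase (between the molecules of the two sides, each as the data set optimised it on its own). For the way back it gives a reverse barrier in electronic energy at B3LYP-D3/TZVP in the gas phase (above the separate products, each as the data set optimised it on its own) that comes to 47.8 kcal/mol.

In short: a barrier of 69.1 kcal/mol in electronic energy at B3LYP-D3/TZVP in the gas phase (above the reactant as the data set optimised it on its own); a reaction energy of 21.3 kcal/mol in electronic energy at B3LYP-D3/TZVP in the gas phase (between the molecules of the two sides, each as the data set optimised it on its own).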